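Groups at the reacting atoms, read off the drawing `O=[C:3]1[CH2:1]/[C:8](=C/c2ccncc2)[O:2]1>>O=[C:3]=[O:2].C(c1ccncc1)=[C:8]=[CH2:1]`: the left side is a four-membered ring of C3, C1, C8 and O2. C3 is a carbonyl carbon, with its carbonyl oxygen outside the ring, and it is also bonded to the ring oxygen O2, which makes up the ester link of the lactone. C1 is a methylene joining C3 to C8. C8 bears no hydrogen: it is bonded to O2 and C1 and double-bonded to an alkene carbon outside the ring. That alkene carbon bears one hydrogen and a pyridine ring, attached through the carbon opposite the ring nitrogen. As drawn, from left to right, this step is a loss of carbon dioxide from a 4-alkylidene beta-lactone to an allene. Two ring bonds break, C1-C3 and O2-C8, and they share no atom. New on the right: C3-O2 rises to a double bond, which gives `O=[C:3]=[O:2]`, with C3 now bearing two oxygens by double bonds. C1-C8 rises to a double bond, which gives `[CH2:1]=[C:8]=Cc1ccncc1`, with C8 now double-bonded on both sides and C1 as the methylene end of the allene. Both barriers count from the reactant at its lowest located minimum, at B3LYP-D3(BJ)/def2-SVP, with geometries and harmonic frequencies of that level, as an ideal gas at 298.15 K and 1 atm; in this class one molecule passes through the saddle point. A Gibbs free energy of activation adds to the electronic barrier the changes in zero-point energy, thermal enthalpy and, times minus the temperature, entropy. In electronic energy the barrier is 49.3 kcal/mol, in free energy 44.9 kcal/mol: this step's correction comes to -4.4 kcal/mol. -1.7 kcal/mol is the entropy term by itself: translation and nearly all rotation of the single molecule carry through to the saddle point unchanged. Among 60 steps of this class the correction runs from -4.5 kcal/mol to -3.1 kcal/mol in four cases of five, with -3.9 kcal/mol as its median; the step told here lies inside that range. An estimate for a further step of the class: its electronic barrier with 3.9 kcal/mol taken off, give or take 0.8 kcal/mol; at least four counted steps in five bear that out. For this step the median correction gives 45.4 kcal/mol, the computed barrier 44.9 kcal/mol: a gap of 0.5 kcal/mol, inside the margin.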